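Which bonds have to be made and broken in `FC(F)(F)[C:9]([CH:5]=[CH2:8])=[O:4].C1C[CH:1]=[CH:6]O1>>FC(F)(F)[C:9]1=[CH:5][CH2:8][C@@H:1]2CCO[C@@H:6]2[O:4]1`, and what does the barrier of this step come to?

The step drawn here, read from left to right, is a hetero-Diels-Alder reaction of a heterodiene with an alkene.

Start with the two bonds that form: C8-C1 and O4-C6. Nothing is broken outright here, and the remaining changes are changes of bond order. The C8-C5 double bond drops to a single bond, the C9-O4 double bond drops to a single bond, and the C1-C6 double bond drops to a single bond, while C5-C9 rises to a double bond.

Now look at the two molecules. The heterodiene is a ketone with a vinyl group: the four-atom chain runs O4, C9, C5, C8, with O4 double-bonded to C9 and C5 double-bonded to C8. The trifluoromethyl group stands on C9, C5 bears one hydrogen, and C8 is a methylene end. The alkene is a dihydrofuran, a ring of five atoms with its double bond between C1 and C6. C6 bears the ring oxygen and one hydrogen; C1 bears a ring methylene and one hydrogen. C8 therefore bonds to the carbon that bears the ring methylene, and O4 bonds to the carbon that bears the ring oxygen.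

At the saddle point the reacting atoms form a ring of six atoms, and the transition state is exo.

The product has a new six-membered ring made of O4, C9, C5, C8, C1 and C6, fused to the five-membered ring through C1-C6. C6 now bears two oxygens, O4 and the ring oxygen, and C9 carries the trifluoromethyl group and the new double bond to C5.

Counted from the separated molecules: electronic energies, gas phase, geometries from B3LYP-D3(BJ)/def2-SVP throughout. From M06-2X/def2-TZVP to ωB97M-V/def2-TZVP this step's barrier goes from 13.3 kcal/mol to 14.0 kcal/mol: by +0.7 kcal/mol. In its class, 153 steps computed alike, the same change comes to +0.4 kcal/mol in the median and to between 0.0 kcal/mol and +0.8 kcal/mol in eight of ten: this step lies inside that span. The class's median move, +0.4 kcal/mol, is small: what counts on a next step of this class computed alike is the allowance: the barrier at M06-2X/def2-TZVP with the median added came within 0.4 kcal/mol of the barrier at ωB97M-V/def2-TZVP in eight of ten or more of these steps. This step's own sum, 13.7 kcal/mol, misses its barrier at ωB97M-V/def2-TZVP by 0.3 kcal/mol: within the allowance; without the median added the miss is 0.7 kcal/mol; this step is one of the 153 steps counted.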